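`[Pd+:3]<-1([CH2:2][CH2:1]c2csc(c2)C(=O)c2c(c(nc(c2CC)C)O)N(C)C)<-[P:6](CC[P:5]1(C)C)(C)C`

The organic partner is a substituted ethyl chain sitting on palladium through its end carbon: C2, a methylene, is bonded to Pd3, and C1, next along, carries H1 and a thiophene ring. From that ring a ketone bridge leads to a pyridine ring, whose carbons carry dimethylamino and ethyl groups on either side of the ketone, then hydroxy and methyl groups on either side of the ring nitrogen. All of that decoration stays the same across the step, and the action sits at the chain end.

Here is the step: `[Pd+:3]<-1([CH2:2][CH2:1]c2csc(c2)C(=O)c2c(c(nc(c2CC)C)O)N(C)C)<-[P:6](CC[P:5]1(C)C)(C)C>>[PdH+:3]<-1<-2(<-[CH2:2]=[CH:1]2c2cc(sc2)C(=O)c2c(CC)c(nc(O)c2N(C)C)C)<-[P:5](C)(C)CC[P:6]1(C)C`. What happens here is the loss of a beta hydrogen from a cationic palladium alkyl to the metal. Arrows mark atoms through which ligands lend electrons to the metal, and arrows from neighbouring carbons stand for one side-on hold. The origin of both energies and geometries is OrbMol v2, which is a neural network potential. In the starting complex Pd3 holds bis(dimethylphosphino)ethane, and P5 and P6 sit in one chelate ring with the metal. In the drawing Pd3-H1 forms while C1-H1 breaks; C1 joins Pd3 as part of the bound alkene. By the end, the chain has turned into a vinyl group on the thiophene ring.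

Now for what the drawing leaves open. Is anything already happening between the metal and C1-H1 before the step gets going? At the start H1 and C1 are held by Pd3 in an agostic contact, which the drawing omits. Which atoms face each other across Pd3? On Pd3, C2 lies opposite P6 at the start and the former H1 opposite P5 at the end; rearranged forms were not computed. What is the total charge, and does anything sit beside the cation? The whole is a singly charged cation, computed without a counterion. This is a single step of the cycle, from a complex treated as formed.

How far has H1 travelled by the saddle point? C1-H1 is 1.18 Å at the start and 1.66 Å in the transition structure, and Pd3-H1 passes from 1.59 Å at the transition state to 1.57 Å at the end. What happens to the grip of Pd3 on the chain? Pd3-C1 is 2.33 Å at the start and 2.26 Å in the transition state, and Pd3-C2 goes from 2.04 Å at the start to 2.16 Å at the saddle and to 2.36 Å at the end. Does C2-C1 already look like the alkene partway along? C2-C1 stands at 1.41 Å in the transition structure, against 1.50 Å at the start and 1.36 Å at the end. How do the two phosphorus atoms respond? Pd3-P5 moves from 2.24 Å through 2.32 Å at the saddle to 2.37 Å, and Pd3-P6 reads 2.29 Å in the transition state, against 2.35 Å at the start and 2.24 Å at the end.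

OrbMol v2 aims to copy ωB97M-V/def2-TZVPD, and a small network trained at this level on like steps corrected the electronic energies. With the shapes done, on to the energies. Barriers count from the first minimum, as gas-phase electronic energy. The step has a 6.2 kcal/mol barrier. The path was traced from one starting conformer. The end lies at -0.2 kcal/mol against the start, which counts as level. One caution for these notes: zero-point energy is missing from the electronic energies, while a hydrogen moves in this step.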